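`c1cncc(C[C:8]#[CH:7])c1.C[S:3][OH:1]`

Which bonds change between the two sides of this step, and what correction links its two reaction energies?

A methylene on C8 links that alkyne carbon to a pyridine ring, at the ring carbon meta to the nitrogen, C7 is the terminal alkyne carbon with its one hydrogen, and a methyl group sits on S3. The reaction as drawn is `c1cncc(C[C:8]#[CH:7])c1.C[S:3][OH:1]>>C[S@@:3](/[CH:7]=[CH:8]/Cc1cccnc1)=[O:1]`. As drawn, from left to right, this step is a syn addition of a sulfenic acid to an alkyne over five centres, giving the vinyl sulfoxide.

On the left stand two molecules. The terminal alkyne `C#CCc1cccnc1` carries the pyridine ring on its methylene arm, and `C[S:3][OH:1]` is methanesulfenic acid, with H1 on O1. On the right stands one molecule, the vinyl sulfoxide `C[S@](=O)/C=C/Cc1cccnc1`.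

Two bonds are new on the product side. C7-S3 forms and joins the sulfur to the terminal alkyne carbon, and C8-H1 forms and places the hydrogen on the internal alkyne carbon. One bond is gone: O1-H1 breaks. The link C8-C7, triple on the left, is drawn double on the right, and the link between sulfur and oxygen, single on the left, is drawn double on the right. In the drawn product, S3 and H1 stand on the same side of the new double bond, with the methylene on the side opposite S3. S3 is drawn there as a stereocentre with one defined configuration.

A single level serves throughout, B3LYP-D3(BJ)/def2-SVP in the gas phase, for geometries and harmonic frequencies too; throughout this class two molecules become one; the two reaction energies told here are taken between the separate, relaxed molecules of the two sides, as the product side's energy less the reactant side's. For this step the calculation gives a reaction energy of -26.8 kcal/mol in electronic energy and of -24.0 kcal/mol with zero-point energy: its correction is +2.8 kcal/mol. Joining two molecules into one turns part of their free motion into vibrations; each vibration holds zero-point energy even at absolute zero, and the product side carries more of that energy. For the 22,029 computed steps of whatever class in which two molecules become one, the largest with 28 non-hydrogen atoms, the corrections centre on a median of +4.5 kcal/mol, with four in five between +3.4 kcal/mol and +5.6 kcal/mol; for a step whose class is not counted, that gives: electronic reaction energy plus 4.5 kcal/mol, margin 1.1 kcal/mol. That count is mostly of cycloadditions, though, and a whole class of any kind can lie outside its margin. +2.9 kcal/mol is the median correction of 289 counted steps of this one class; four in five of them lie from +2.7 kcal/mol to +3.1 kcal/mol; the step told here stands inside that range. With the class known, add 2.9 kcal/mol to a further step's electronic reaction energy to get the one with zero-point energy, with a margin of 0.2 kcal/mol (how far that range reaches from its median); the margins told here describe the correction's spread, not the reaction energy's accuracy. Here the rule by the count of molecules yields -22.3 kcal/mol and the calculation -24.0 kcal/mol: a gap of 1.7 kcal/mol, outside that rule's margin of 1.1 kcal/mol. With the class known, -26.8 kcal/mol plus 2.9 kcal/mol comes to -23.9 kcal/mol, which leaves 0.1 kcal/mol to the computed -24.0 kcal/mol, inside the class's margin of 0.2 kcal/mol; of the two the class's rule lands nearer.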